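In `C=C/[CH:4]=[C:3](O[Si](C)(C)C)\[CH:6]=[CH:5]/[CH3:1]>>C=C[CH2:4]/[C:3](O[Si](C)(C)C)=[CH:6]\[CH:5]=[CH2:1]` the bond to make is H1-C4 and the bond to break is H1-C1. The step drawn here, read from left to right, is a [1,5]-sigmatropic hydrogen shift.

The reactant is an open chain of carbons with three double bonds alternating with single bonds, and it has no ring. At one end stands an unsubstituted vinyl group, attached to C4. C4 is double-bonded to C3, and C3 carries the trimethylsilyloxy group, which makes the reactant a silyl enol ether. From C3 a single bond leads to C6, and C6 is double-bonded to C5. C5 bears C1, a methyl group, and this methyl group supplies H1. As drawn, C3 and C1 stand on the same side of the C5-C6 double bond. The two carbons that deal with the hydrogen are therefore C1 and C4, with C5, C6 and C3 lying between them. The vinyl group takes no part in the bond changes, and the silicon and oxygen atoms keep their bonds.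

Once H1 has left it, C1 is a methyl group no more, and the C1-C5 bond rises to a double bond. The C5-C6 bond drops to a single bond. The C6-C3 bond rises to a double bond, and the C3-C4 bond drops to a single bond. New in the product is a methylene group at C4, which bears the former H1 and the vinyl group, and a diene that runs from a terminal methylene at C1 to C3, where the trimethylsilyloxy group sits.

Gas phase, electronic energies, barriers from the reactant at its lowest located minimum; the geometries come from B3LYP-D3(BJ)/def2-SVP. At M06-2X/def2-TZVP this step's barrier is 41.2 kcal/mol, at ωB97M-V/def2-TZVP 40.4 kcal/mol: a move by -0.8 kcal/mol. Its class, 502 steps computed alike, has a median of +0.2 kcal/mol for that change, with eight of ten from -0.4 kcal/mol to +1.0 kcal/mol: this step lies under the lower end of that span. A small median move, +0.2 kcal/mol: on a next step of this class computed alike allow for 0.8 kcal/mol around the barrier at M06-2X/def2-TZVP with the median added: so near the sum came to the barrier at ωB97M-V/def2-TZVP in eight of ten or more of these steps. Tried on this step: 41.4 kcal/mol expected, 40.4 kcal/mol found at ωB97M-V/def2-TZVP: off by 1.0 kcal/mol, outside the allowance.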